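What came into the forecaster's mind first, on seeing nothing but the structures? Look at them yourself: `C/[C:7](O)=[C:5](/C)[CH2:6]N.[O:3]=[CH2:9]>>C[C:7](O)([CH2:9][OH:3])/[C:5](C)=[CH:6]/N`. The forecaster thought of a carbonyl-ene reaction, with one concerted passage through a cyclic transition state.

Partner A is `C/[C:7](O)=[C:5](/C)[CH2:6]N`, which bears H6, C5, C6 and C7, and partner B is `[CH2:9]=[O:3]`, which bears O3 and C9. Let me walk you through the atoms. In partner A, C7 carries a hydroxyl group and a methyl group and is doubly bonded to C5. C5 carries a second methyl group and is joined to C6, and C6 carries the amino group and H6. In partner B, C9 is doubly bonded to O3. What has to happen? C7-C9 forms, O3-H6 forms and C6-H6 breaks. C7-C5 drops to a single bond, C5-C6 rises to a double bond and C9-O3 drops to a single bond. Follow the atoms C5, C7, C9, O3, H6 and C6 and you close a ring of six atoms.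

What did the forecaster make of the substituents? The forecaster reasoned that the hydroxyl group on C7 would raise the occupied pi level of partner A. That rise was expected to be the main way of lowering the barrier. The forecaster thought that the amino group on C6 would weaken C6-H6 and would conjugate with the new C5-C6 double bond. The forecaster judged that forming C7-C9 at a carbon already bearing a hydroxyl group and two carbons would offset part of that help. It expected a barrier below that of the same reaction with a plain alkene. The forecaster pictured the new carbon-carbon bond as partly formed at the transition state. It pictured the hydrogen roughly midway between C6 and O3. It concluded that the transition state would be central. The forecaster guessed a figure for the barrier and a length each for C7-C9 and C6-H6.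

Now, what does the calculation say? The path has a single stage. Start with the bond between the two partners. The optimised saddle point has C7-C9 measuring 1.97 Å at the transition state, against C7-C9 measuring 1.55 Å at the product end of the path. The blind forecast of 2.15 Å for C7-C9 at the transition state was 0.18 Å too long.

Next comes the hydrogen on its journey. Compare C6-H6 measuring 1.11 Å at the reactant end of the path with C6-H6 measuring 1.28 Å at the transition state. The forecast of 1.35 Å for C6-H6 was 0.07 Å too long, which counts as a hit. At its new home the hydrogen shows O3-H6 measuring 1.34 Å, against O3-H6 measuring 0.97 Å at the product end of the path.

How far have the bonds come, then? You need a yardstick for that: by bond order is meant the Wiberg bond order in the IAO basis, by charge the IAO charge, at B3LYP-D3(BJ)/def2-SVP. The three bonds that only change their order show C7-C5 with a bond order of 1.30 at the transition state, C5-C6 with a bond order of 1.25 and C9-O3 with a bond order of 1.38. Along the path C7-C9 and C6-H6 change together. The three forming and breaking bonds have made 45% of their change in bond order on average at the transition state. On the look of the transition state, the blind forecast that the transition state would be central holds: the transition state is central.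

How much charge crosses between the partners? Partner A has given up 0.30 e of charge at the transition state, and partner B has taken up 0.30 e of charge at the transition state. And the frontier orbitals? The gap from the HOMO of partner B to the LUMO of partner A at B3LYP-D3(BJ)/def2-SVP, 8.2 eV, is larger than the gap from the HOMO of partner A to the LUMO of partner B at B3LYP-D3(BJ)/def2-SVP, 4.4 eV.

Now you are ready for energies. Energies are given in electronic energy at ωB97M-V/def2-TZVP//B3LYP-D3(BJ)/def2-SVP in the gas phase, unless something else is named, and a barrier is counted from the complex of the two partners. Over the whole step the calculation has a -16.2 kcal/mol reaction energy in electronic energy between the minima at the two ends of the path at ωB97M-V/def2-TZVP//B3LYP-D3(BJ)/def2-SVP in the gas phase. What does it cost to bend the partners into shape, and what do you get back? The 32.5 kcal/mol of electronic energy to distort partner A, the 14.3 kcal/mol of electronic energy to distort partner B and the electronic interaction energy of -27.6 kcal/mol between them add up to the barrier of 19.2 kcal/mol in electronic energy above the separated molecules at B3LYP-D3(BJ)/def2-SVP in the gas phase. The height you came for is a 31.9 kcal/mol barrier in electronic energy above the complex of the two partners at ωB97M-V/def2-TZVP//B3LYP-D3(BJ)/def2-SVP in the gas phase. The blind forecast of 24.0 kcal/mol for the barrier in electronic energy above the complex of the two partners at ωB97M-V/def2-TZVP//B3LYP-D3(BJ)/def2-SVP in the gas phase was 7.9 kcal/mol too low.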